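`CC[N:2]=[N+:3]=[N-:1].c1cc(C[C:8]#[CH:4])co1`

The bonds to make are N2-C8 and N1-C4, and both are read off this drawing: `CC[N:2]=[N+:3]=[N-:1].c1cc(C[C:8]#[CH:4])co1>>CC[n:2]1[n:3][n:1][cH:4][c:8]1Cc1ccoc1`. As drawn, from left to right, this step is a 1,3-dipolar cycloaddition of an azide to an alkyne.

On the left stands ethyl azide, `CC[N:2]=[N+:3]=[N-:1]`, a chain of three nitrogens with the ethyl group on N2. As drawn, N3 in the middle carries the formal plus charge and N1 at the open end carries the formal minus charge. Its partner is `[CH:4]#[C:8]Cc1ccoc1`, built on a furan, a ring of five atoms with one oxygen. One ring carbon, one atom removed from the oxygen, carries a methylene group, and that methylene is bonded to C8. C8 is triply bonded to C4, and C4 ends the chain with its hydrogen.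

On the right stands one neutral molecule, `CC[n:2]1[n:3][n:1][cH:4][c:8]1Cc1ccoc1`, a triazole whose ring of five atoms runs N2, N3, N1, C4, C8. N2 carries the ethyl group, C8 carries the methylene with the furan on it, and C4 carries the hydrogen; N3 and N1 carry nothing beyond their ring bonds. The new bond N2-C8 joins the ethyl-bearing nitrogen to the alkyne carbon with the methylene. The new bond N1-C4 joins the open end of the azide to the alkyne carbon with the hydrogen. No bond breaks as drawn. N2-N3 and N3-N1 are double bonds in the azide and ring bonds in the product, and C8-C4 is a triple bond in the alkyne and a ring bond in the product.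

Each reaction energy is taken between the separate, relaxed molecules of the two sides; all energies are electronic energies in the gas phase; only the level of the energy changes: the geometries are those of B3LYP-D3(BJ)/def2-SVP. The reaction energy of this step is -73.5 kcal/mol at M06-2X/def2-TZVP, -77.0 kcal/mol at ωB97M-V/def2-TZVP: a shift of -3.5 kcal/mol. Among the 427 steps counted for this class, the shift has a median of -3.5 kcal/mol, eight of ten from -4.5 kcal/mol to -3.1 kcal/mol; this step, one of those counted, lies inside that span. As to a further step of the class, take 3.5 kcal/mol off the value at M06-2X/def2-TZVP, and the result estimates its reaction energy at ωB97M-V/def2-TZVP; the margin is 1.0 kcal/mol, as far as that span reaches from the median; what the margin covers is the shift's spread among the counted steps, not the error of either level. On this step -73.5 kcal/mol less 3.5 kcal/mol gives -77.0 kcal/mol, which is the value computed at ωB97M-V/def2-TZVP to the tenth.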